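What does a second calculation on the same geometries say about the barrier of this step, and what should I allow for on a next one?

Let us start with the groups on the reacting atoms, as they are drawn in `CO/[CH:4]=[CH:1]/[CH:3]=[CH2:9].C[C:6](c1ccccc1)=[S:5]>>CO[C@H:4]1[CH:1]=[CH:3][CH2:9][C@:6](C)(c2ccccc2)[S:5]1`. The diene `[CH2:9]=[CH:3]/[CH:1]=[CH:4]/OC` is an open chain of four carbons in the sequence C4, C1, C3, C9. Its double bonds are C1-C4 and C9-C3, and the single bond C3-C1 joins them. A methoxy group sits on C4, which also carries one hydrogen, and C9 is a methylene end. The partner `C[C:6](=[S:5])c1ccccc1` has its reacting atoms in the carbon-sulfur double bond C6-S5. C6 bears a methyl group and a phenyl ring, and S5 carries no further group.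

The step drawn here, read from left to right, is a hetero-Diels-Alder reaction of a diene with a thiocarbonyl compound.

Two bonds form: C9-C6 joins the methylene end of the chain to the carbon of the thiocarbonyl group, and C4-S5 joins the methoxy-bearing end to the sulfur. In the same step, C6-S5 drops to a single bond, C1-C4 drops to a single bond, C9-C3 drops to a single bond, and C3-C1 rises to a double bond. New in the product `CO[C@H:4]1[CH:1]=[CH:3][CH2:9][C@:6](C)(c2ccccc2)[S:5]1` is a six-membered ring of one sulfur and five carbons. In that ring C4 now bears the methoxy group, a hydrogen and S5, while C6 bears the methyl group, the phenyl ring, C9 and S5.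

Barriers from the separated molecules, in electronic energy, in the gas phase, on geometries optimised at B3LYP-D3(BJ)/def2-SVP. Between B3LYP-D3(BJ)/def2-SVP and B3LYP-D3(BJ)/def2-TZVP this step's barrier moves by +3.3 kcal/mol: from 6.0 kcal/mol to 9.3 kcal/mol. The median move among 148 steps of its class computed alike is +3.6 kcal/mol; between +2.6 kcal/mol and +4.5 kcal/mol fall eight of ten moves: this step lies inside that span. The B3LYP-D3(BJ)/def2-TZVP barrier of a next step computed alike is estimated from its B3LYP-D3(BJ)/def2-SVP barrier by adding the class's median, and 1.0 kcal/mol is the allowance: no fewer than eight of ten counted steps lay within the allowance. Before anything is added, this step's two barriers stand 3.3 kcal/mol apart; after the median is added the sum, 9.6 kcal/mol, stands 0.3 kcal/mol away, within the allowance. This step is one of the 148 steps counted.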